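Given `CO[CH:7]([OH:3])[NH:4][C:1](C)=O>>C[C:1](=O)[OH:3].[H]/[N:4]=[CH:7]\OC`, what has to happen in this step, and how much does its barrier depend on the kind of calculation?

Start with the bonds: C1-O3 forms, N4-C1 breaks, C7-O3 breaks, and C7-N4 rises to a double bond. By its class are meant the steps of two public data sets, computed anew, that share its pattern of bonds formed, broken and changed in order between the same elements.

Now look at what sits at each reacting atom in the reactant. It is a single open-chain molecule with no ring as drawn, and neither side of the reaction carries a formal charge. The carbon C7 bears four groups: one hydrogen, a methoxy group, the hydroxyl oxygen O3 and the amide nitrogen N4. N4 bears one hydrogen and is joined to C7 and to the acetyl carbon C1. C1 bears a methyl group and a carbonyl oxygen, which completes the amide unit. Read along the chain, the reacting atoms run O3, C7, N4, C1, with O3 and C1 at the two ends and unbonded to each other in the reactant.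

One reactant gives two products, and the step needs no other molecule. O3 keeps its hydrogen and moves from C7 to C1. The products are acetic acid, in which C1 now bears that hydroxyl group, and methyl formimidate, in which C7 and N4 are joined by the new double bond. The drawn structures show no bond change at the methoxy group, at the methyl group or at the carbonyl oxygen, and the hydrogens on C7 and N4 stay on those atoms. At the saddle point the reacting atoms C1, O3, C7 and N4 form a ring of four atoms.

Gas phase, electronic energies, barriers from the minimum at the reactant end of the path; the geometries come from B3LYP-D3(BJ)/def2-SVP. 62.4 kcal/mol at B3LYP/def2-SVP, 61.4 kcal/mol at B3LYP-D3(BJ)/def2-SVP: this step's barrier moves by -1.0 kcal/mol between the two. The 143 steps of its class computed alike show -0.3 kcal/mol in the median for that change, eight of ten between -1.0 kcal/mol and +0.3 kcal/mol: this step lies at the lower edge of that span. Between B3LYP/def2-SVP and B3LYP-D3(BJ)/def2-SVP the class's median move is small, -0.3 kcal/mol: on a next step of this class computed alike it is the allowance that counts: 0.7 kcal/mol around the barrier at B3LYP/def2-SVP with the median added, as in eight of ten or more of these steps. On this step itself 62.4 kcal/mol with the median added gives 62.1 kcal/mol, 0.7 kcal/mol from the 61.4 kcal/mol at B3LYP-D3(BJ)/def2-SVP: within that allowance; taken as it is, the barrier at B3LYP/def2-SVP misses that at B3LYP-D3(BJ)/def2-SVP by 1.0 kcal/mol; this step is itself among the 143 steps counted.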